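`[N-:1]=[N+:8]=[O:2].C[Si](C)(C)[C:6]#[CH:9]`

The ring in which the bonds change holds five atoms: N1, N8, O2, C9 and C6. The reaction as drawn is `[N-:1]=[N+:8]=[O:2].C[Si](C)(C)[C:6]#[CH:9]>>C[Si](C)(C)[c:6]1[n:1][n:8][o:2][cH:9]1`.

The step drawn here, read from left to right, is a 1,3-dipolar cycloaddition of nitrous oxide to an alkyne.

Which molecules stand on the two sides? On the left stand nitrous oxide, a chain of N1, N8 and O2 with a positive formal charge on N8 and a negative one on N1, and an alkyne whose triple bond joins C6 to C9. On the right stands one molecule, a neutral ring of one oxygen, two nitrogens and two carbons.

Which bonds are new? O2-C9 forms, and N1-C6 forms; these two new bonds close the ring. No bond is drawn as broken.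

What becomes of the bonds already there? C9-C6 is triple on the left and a ring bond on the right; N8-N1 and O2-N8 are double on the left and ring bonds on the right.

What sits at the reacting atoms? C6 carries the trimethylsilyl group and C9 a hydrogen.

In this class two molecules become one; the level is B3LYP-D3(BJ)/def2-SVP in the gas phase, for geometries and harmonic frequencies too; for both reaction energies the reactant side's energy is taken off the product side's: a difference between the separate, relaxed molecules of the two sides.

A correction of +3.3 kcal/mol leads from this step's reaction energy of -39.5 kcal/mol in electronic energy to -36.2 kcal/mol with zero-point energy.

Zero-point energy is what vibrations hold even at absolute zero, and the correction is its change from the reactant side to the product side; two molecules end as one, so free motion has turned into further vibrations, and the product side holds more zero-point energy.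

Leaving the class aside and counting all 30,156 computed steps in which two molecules become one, none larger than 28 non-hydrogen atoms, the middle one of the corrections is +4.5 kcal/mol; four in five stay between +3.4 kcal/mol and +5.6 kcal/mol; so the rule by the count of molecules reads, for a step of no known class: its electronic reaction energy plus 4.5 kcal/mol, with 1.1 kcal/mol as the margin. That margin comes from the classes counted, most of them cycloadditions, and holds less often outside them.

Within the class, over 119 counted steps, the correction has its median at +3.6 kcal/mol; +3.3 kcal/mol to +3.8 kcal/mol holds four of five; this step's own correction lies at the lower end of that range.

For a further step of the class: add 3.6 kcal/mol to its electronic reaction energy to obtain the one with zero-point energy; margin 0.3 kcal/mol (how far that range reaches from its median: at least four in five of the counted steps stay within that margin); a margin here is on the correction alone, not on the reaction energy's own accuracy.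

This step by the count of molecules: -35.0 kcal/mol, against -36.2 kcal/mol from the calculation, a gap of 1.2 kcal/mol, outside the count's margin of 1.1 kcal/mol.

The class's rule on this step: -39.5 kcal/mol plus 3.6 kcal/mol gives -35.9 kcal/mol, which lies 0.3 kcal/mol from the computed -36.2 kcal/mol, inside the class's margin of 0.3 kcal/mol; of the two the class's rule lands nearer.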